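Which bonds change in this step, and what barrier belongs to it? The reactant `C[Si](C)(C)O/[CH:9]=[CH:7]/[CH2:2][N:5]=[N+:1]=[N-:4]` carries a trimethylsilyloxy group on the alkene carbon C9 and an azide group on the methylene carbon C2, attached through N5; the product is `C[Si](C)(C)O[C@@H:9]([CH:7]=[CH2:2])[N:4]=[N+:1]=[N-:5]`. The step drawn here, read from left to right, is a [3,3]-sigmatropic shift of an allylic azide (Winstein rearrangement). In the reactant C9 is double-bonded to C7, and C7 is singly bonded to C2. The azide chain runs N5, N1, N4, with a formal positive charge on the central N1 and a formal negative charge on the free end N4. N4-C9 forms, and N5-C2 breaks. C2-C7 rises to a double bond, and C7-C9 drops to a single bond. In the product the azide group is attached through N4, and the formal negative charge stands on the free end N5. C9 is there a stereocentre bearing the oxygen of the trimethylsilyloxy group, N4, C7 and one hydrogen, and C7 and C2 make up a vinyl group. One level serves throughout, B3LYP-D3(BJ)/def2-SVP, and the energies are electronic; the structures are the gas-phase ones throughout, and a solvent model is laid on them in single-point calculations; as its zero a barrier has the reactant at its lowest located minimum. For this step a barrier of 21.0 kcal/mol in the gas phase stands beside one of 19.5 kcal/mol in a conductor-like polarizable continuum model of toluene; that makes a shift of -1.5 kcal/mol. Looking at all 140 counted steps of this class, the median shift of the barrier is -0.9 kcal/mol; eight of ten lie between -1.4 kcal/mol and -0.4 kcal/mol; this step, itself counted, lies below that span. With a further step of the class in view, its barrier in the gas phase less 0.9 kcal/mol stands for the one in the conductor-like model of toluene, plus or minus 0.5 kcal/mol (so far does the span reach from its median); the margin speaks of the shift alone and leaves open whether the continuum model is right; at 0.5 kcal/mol the margin is over half of the median's 0.9 kcal/mol: the rule says which way the barrier shifts rather than how far. On the present step 21.0 kcal/mol less 0.9 kcal/mol comes out at 20.1 kcal/mol, and the calculation in the conductor-like model of toluene has 19.5 kcal/mol, so that 0.6 kcal/mol lies between the two, outside the margin; the barrier in the gas phase, left as it is, lies 1.5 kcal/mol from the value computed in the conductor-like model of toluene.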